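Start with what the drawing shows you. Here is the step: `C[B:9](C)[CH2:4]/[CH:6]=[CH:5]/c1ccc(Cl)cc1>>C[B:9](C)[C@H:5](c1ccc(Cl)cc1)[CH:6]=[CH2:4]`. On the left, B9 carries two methyl groups and is bonded to the methylene carbon C4. Next to C4 stands C6, and C6 is double-bonded to C5, which carries the chlorophenyl ring. On the right, B9 sits on C5, right beside that ring, with its two methyl groups still in place, and C6 is double-bonded to the end carbon C4. Which bonds change? B9-C5 forms and B9-C4 breaks, while C4-C6 rises to a double bond and C6-C5 drops to a single bond. As drawn, from left to right, this step is a 1,3-borotropic shift of an allylboron compound.

What would the structures alone lead you to expect? The forecaster reasoned that the empty orbital on boron would interact with the alkene as B9-C4 stretched. The forecaster concluded that both bond changes should occur in one concerted stage through a single transition state. The forecaster expected B9-C4 to change before B9-C5, since loosening the old bond should expose the boron orbital to the alkene. The forecaster judged that the transition state would be central. The forecaster reasoned that negative charge should build on C5 as the boron approached, and that the chlorophenyl ring would stabilize it and ease the barrier.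

Now follow the path from the reactant end. The level is B3LYP-D3(BJ)/def2-SVP in the gas phase and the energies are given in electronic energy, unless something else is named; a barrier is counted from the minimum at the reactant end of the path. The bond orders are of Wiberg's kind, in the IAO basis and the charges are IAO charges.

Where does the transition state lie? The transition state lies at 66% of the stretch of the path in which the bonds change. Look at B9-C5 and B9-C4 there: at 66% of the stretch of the path in which the bonds change the electronic energy at B3LYP-D3(BJ)/def2-SVP in the gas phase is 16.3 kcal/mol above the minimum at the reactant end of the path, with B9-C5 at 1.76 Å (bond order 0.63), B9-C4 at 1.97 Å (0.47). The blind forecast that the transition state would be central does not hold: judged by how far the bond changes have come, the transition state is late.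

Do B9-C5 and B9-C4 change at the same time or one after the other? The forecast that B9-C4 would change before B9-C5 along the path has the numbers leaning against it: they put B9-C5 ahead, though not by enough on every measure for a firm call. For each bond on its own, B9-C5 reaches half of its change at 57% of the stretch of the path in which the bonds change, and B9-C4 reaches half of its change at 64% of that stretch.

What about the shape of the path as a whole? The blind forecast that the path would run in one stage holds: along the path the bonds change in one stage.

Now the height of the climb. The calculation gives a 13.0 kcal/mol barrier in electronic energy above the minimum at the reactant end of the path at ωB97M-V/def2-TZVP//B3LYP-D3(BJ)/def2-SVP in the gas phase. Beside it stands a 16.3 kcal/mol barrier in electronic energy above the minimum at the reactant end of the path at B3LYP-D3(BJ)/def2-SVP in the gas phase. The blind forecast of 21.0 kcal/mol for the barrier in electronic energy above the minimum at the reactant end of the path at B3LYP-D3(BJ)/def2-SVP in the gas phase came out 4.7 kcal/mol too high.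

Then return to the two boron bonds, B9-C5 and B9-C4: at 98% of the stretch of the path in which the bonds change the electronic energy at B3LYP-D3(BJ)/def2-SVP in the gas phase is 9.2 kcal/mol above the minimum at the reactant end of the path, with B9-C5 at 1.61 Å (bond order 0.88), B9-C4 at 2.66 Å (0.12). At 98% of that stretch the path is not yet at its end: the energy there lies 3.3 kcal/mol above the minimum at the product end of the path. The step has a reaction energy of 5.9 kcal/mol in electronic energy between the minima at the two ends of the path at B3LYP-D3(BJ)/def2-SVP in the gas phase.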